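`Fc1cc(F)cc(/[N:7]=[CH:8]/[C:1]2=[C:2]([CH3:6])CCC2)c1`

The bond H6-C6 has to break and the bond H6-N7 has to form in `Fc1cc(F)cc(/[N:7]=[CH:8]/[C:1]2=[C:2]([CH3:6])CCC2)c1>>Fc1cc(F)cc([NH:7]/[CH:8]=[C:1]2/CCC[C:2]2=[CH2:6])c1`. C6 is the methyl carbon on C2 of the five-membered ring. C1 of that ring carries C8, and C8 is joined to N7, which also bears the ring with two fluorines. Along this chain, C8-N7 drops to a single bond, C1-C8 rises to a double bond, C2-C1 drops to a single bond and C6-C2 rises to a double bond.

As drawn, from left to right, this step is a [1,5] sigmatropic shift of hydrogen from a methyl group, cis to the imine carbon and facing the lone pair of nitrogen, to the nitrogen of a 1-azadiene, giving a dienamine.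

How high is the saddle point between the two ends? How does that height depend on the kind of energy, and on the point from which it is counted? Where does the step lead in energy?

Here the level is ωB97M-V/def2-TZVP//B3LYP-D3(BJ)/def2-SVP in the gas phase, energies are told in electronic energy and a barrier is measured from the reactant at its lowest located minimum, save where something else is named. The calculation finds a barrier of 33.3 kcal/mol at ωB97M-V/def2-TZVP//B3LYP-D3(BJ)/def2-SVP in the gas phase, in electronic energy, above the reactant at its lowest located minimum.

What happens to this height when the bare electronic energy gives way to other kinds of energy? Zero-point energy comes in to begin with, and the step shows a barrier of 30.5 kcal/mol at ωB97M-V/def2-TZVP//B3LYP-D3(BJ)/def2-SVP in the gas phase, in electronic energy with zero-point energy, above the reactant at its lowest located minimum. Beside it, the barrier, counted from the reactant at its lowest located minimum, falls by 2.8 kcal/mol when electronic energy with zero-point energy takes the place of electronic energy at B3LYP-D3(BJ)/def2-SVP in the gas phase.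

The enthalpy of activation is the heat content of the saddle point minus that of the reactant, with vibrational and thermal energy included in both. The step has a barrier of 29.9 kcal/mol at ωB97M-V/def2-TZVP//B3LYP-D3(BJ)/def2-SVP in the gas phase, in enthalpy, above the reactant at its lowest located minimum. Beside it, the barrier, counted from the reactant at its lowest located minimum, falls by 3.4 kcal/mol when enthalpy takes the place of electronic energy at B3LYP-D3(BJ)/def2-SVP in the gas phase.

Free energy is the next kind, and its harmonic form brings a barrier of 31.5 kcal/mol at ωB97M-V/def2-TZVP//B3LYP-D3(BJ)/def2-SVP in the gas phase, in free energy (harmonic, 1 atm), above the reactant at its lowest located minimum. With the low modes after Grimme, the step shows a barrier of 31.3 kcal/mol at ωB97M-V/def2-TZVP//B3LYP-D3(BJ)/def2-SVP in the gas phase, in free energy (low modes after Grimme, 1 atm), above the reactant at its lowest located minimum.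

What does the standard state do? The harmonic form at the molar standard state shows a barrier of 31.5 kcal/mol at ωB97M-V/def2-TZVP//B3LYP-D3(BJ)/def2-SVP in the gas phase, in free energy (harmonic, 1 M), above the reactant at its lowest located minimum. With the low modes after Grimme, the same standard state brings a barrier of 31.3 kcal/mol at ωB97M-V/def2-TZVP//B3LYP-D3(BJ)/def2-SVP in the gas phase, in free energy (low modes after Grimme, 1 M), above the reactant at its lowest located minimum.

From where is the count made? One molecule reacts here, so the count needs no second partner. The path has a starting point of its own, the minimum at its reactant end. From that minimum the step has a barrier of 30.4 kcal/mol at ωB97M-V/def2-TZVP//B3LYP-D3(BJ)/def2-SVP in the gas phase, in electronic energy, above the minimum at the reactant end of the path.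

Where does the step lead?

The step has a 2.3 kcal/mol reaction energy at B3LYP-D3(BJ)/def2-SVP in the gas phase, in electronic energy, between the minima at the two ends of the path.

The step shows a 3.4 kcal/mol reaction energy at ωB97M-V/def2-TZVP//B3LYP-D3(BJ)/def2-SVP in the gas phase, in electronic energy, between the minima at the two ends of the path.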